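`CCOC(=O)[C:6]1=[CH:4][CH2:8][N:1]=[N:9][C@H:3]1C>>CCOC(=O)/[C:6]([CH:4]=[CH2:8])=[CH:3]\C.[N:1]#[N:9]`

`CC(C)[C:6]1=[CH:4][CH2:8][N:1]=[N:9][C@@H:3]1C>>CC(C)/[C:6]([CH:4]=[CH2:8])=[CH:3]\C.[N:1]#[N:9]`

One class holds both reactions shown: taken from left to right as drawn, either one is a retro-Diels-Alder loss of dinitrogen from a 3,6-dihydropyridazine to a diene.

The single change between the two structures lies on C6: the ethoxycarbonyl member carries an ethoxycarbonyl group there, the isopropyl member an isopropyl group. The left-hand side of each reaction holds one molecule, a six-membered ring that runs C6, C4, C8, N1, N9, C3 and closes back on C6. Its two double bonds are C4-C6 and N1-N9. The right-hand side holds two molecules: an open-chain diene with the carbon backbone C8, C4, C6, C3, and dinitrogen, made up of N1 and N9. Two bonds break, C8-N1 and C3-N9, and the ring is gone. C4-C8 rises to a double bond, and C3-C6 rises to a double bond. N1-N9 rises to a triple bond. C4-C6 drops to a single bond. Every bond of the right-hand side joins atoms already bonded on the left-hand side. The changed group stands on C6 on both sides, directly on an atom whose bonds change. That atom is next to C3, which loses its nitrogen, and two bonds from C8. On the right-hand side, C6 is an inner carbon of the diene.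

The four numbers rest on the structures optimised in the gas phase; either member's reaction energy is a difference between the separate, relaxed molecules of the two sides: right-hand side less left-hand side; lower means more negative or less positive, and a lower member is named only where the two differ by more than 1.0 kcal/mol; only the medium changes; the reaction energies stay electronic and at B3LYP-D3(BJ)/def2-SVP. In the gas phase the ethoxycarbonyl member shows a reaction energy of -27.0 kcal/mol, the isopropyl member one of -28.1 kcal/mol; the isopropyl member's reaction energy is the lower of the two, by 1.1 kcal/mol. The ethoxycarbonyl member has a reaction energy of -25.4 kcal/mol in a conductor-like polarizable continuum model of toluene, the isopropyl member one of -26.2 kcal/mol; with a difference of 0.8 kcal/mol no lower member is named. The difference, the isopropyl member's reaction energy less the ethoxycarbonyl member's, is itself a reaction energy: that of a formal exchange, the isopropyl member's reaction run forwards and the ethoxycarbonyl member's run backwards. On going from the gas phase to the conductor-like model of toluene the reaction energy of the ethoxycarbonyl member shifts by +1.6 kcal/mol, the one of the isopropyl member by +1.9 kcal/mol; with its sign, the difference is -1.1 kcal/mol before and -0.8 kcal/mol after the change, 0.3 kcal/mol apart. The count for this class covers 315 pairs built from 253 reactions: a pair's difference changes by a median of 0.2 kcal/mol, against 1.7 kcal/mol for a reaction energy alone, both as sizes; in eight pairs out of ten the change is 0.4 kcal/mol or less; for the 240 pairs that can be ranked in the gas phase, the ranking in the conductor-like model of toluene is the same in 233, reversed in none and too close to call in 7; this pair is part of that count. On a further pair from this class, the difference in the gas phase is kept as the estimate in the conductor-like model of toluene, with 0.4 kcal/mol either way covering eight cases out of ten; in 233 of the 240 ranked pairs the lower member stays the same; one reaction energy alone shifts by 1.7 kcal/mol in the median, at least double the 0.2 kcal/mol of a difference; the accuracy of the continuum model is not what these counts test. Held against that rule, this pair's difference changes by 0.3 kcal/mol, within the rule's 0.4 kcal/mol; the ranking that can be given in the gas phase, with the isopropyl member lower, is too close to call in the conductor-like model of toluene.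

How often such an estimate holds was counted on some computed cases of the class; for further cases it may hold less often.

The gas-phase reaction energies are better taken from ωB97M-V/def2-TZVP, which on the same geometries gives -32.0 kcal/mol for the ethoxycarbonyl member and -32.2 kcal/mol for the isopropyl member.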